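`Clc1ccccc1[C@@:11]12[CH:5]=[CH:4][C@@H:7]([CH:2]=[CH:6]1)[CH2:10][CH2:9]2`

Bonds to break: C11-C9 and C7-C10, in the reaction `Clc1ccccc1[C@@:11]12[CH:5]=[CH:4][C@@H:7]([CH:2]=[CH:6]1)[CH2:10][CH2:9]2>>Clc1ccccc1-[c:11]1[cH:5][cH:4][cH:7][cH:2][cH:6]1.[CH2:10]=[CH2:9]`. Every other change on the drawn path is a change of order between atoms already bonded to each other.

The step drawn here, read from left to right, is a retro-Diels-Alder loss of an alkene from a bicyclooctadiene to an arene.

The reactant `Clc1ccccc1[C@:11]12[CH:6]=[CH:2][C@H:7]([CH:4]=[CH:5]1)[CH2:10][CH2:9]2` is a cage of three bridges running between two bridgehead carbons, C11 and C7, and each of its three rings has six atoms. C11 has no hydrogen: it carries the ortho-chlorophenyl group, with the chlorine on the ring carbon next to the point of attachment, and it is bonded to C5, C6 and C9. C7 carries one hydrogen and is bonded to C4, C2 and C10. Two of the bridges hold a drawn double bond, C5-C4 in one and C2-C6 in the other, and each of those four carbons bears one hydrogen. The third bridge, C10-C9, is a saturated link of two methylene groups with no substituent on it.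

Breaking C11-C9 and C7-C10 takes that bridge off both bridgeheads. C10-C9 rises to a double bond, and the pair leaves as ethene, `C=C`. The ring C11, C5, C4, C7, C2, C6 stays as the new benzene ring of `Clc1ccccc1-[c:11]1[cH:5][cH:4][cH:7][cH:2][cH:6]1`: C11-C5, C11-C6, C4-C7 and C7-C2 gain double-bond character, while C5-C4 and C2-C6 give up their drawn double bonds to become ring bonds of the arene. C11 now bears the chlorophenyl group as the link between two benzene rings, and C7 keeps its hydrogen.

Electronic energies in the gas phase, barriers from the reactant at its lowest located minimum; both levels on geometries from B3LYP-D3(BJ)/def2-SVP. From B3LYP-D3(BJ)/def2-SVP to B3LYP-D3(BJ)/def2-TZVP this step's barrier goes from 29.0 kcal/mol to 26.3 kcal/mol: by -2.7 kcal/mol. For that change the class's median is -2.5 kcal/mol over 112 steps computed alike; eight of ten lie between -2.8 kcal/mol and -2.1 kcal/mol; this step lies inside that span. A next step of this class computed alike: its barrier at B3LYP-D3(BJ)/def2-SVP plus the class's median, give or take 0.4 kcal/mol, is what to expect at B3LYP-D3(BJ)/def2-TZVP: it held in eight of ten or more of these steps. This step's own sum, 26.5 kcal/mol, misses its barrier at B3LYP-D3(BJ)/def2-TZVP by 0.2 kcal/mol: within the allowance; without the median added the miss is 2.7 kcal/mol; this step is one of the 112 steps counted. This step's barrier is better taken from ωB97M-V/def2-TZVP, which on the same geometries gives 35.8 kcal/mol.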